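Notes to self on the shift of the imine carbon, read off the drawing. The reactant is `[H]/N=[CH:9]\[C:3](=[C:5](/O)C(=O)O)[NH2:2]`. C3 carries the amino group through N2, is double-bonded to C5, and holds the imine carbon C9 by a single bond. C5 carries a hydroxyl group and the carboxylic acid group. C9 is the carbon of the imine unit, with one hydrogen of its own and a double bond to the imine nitrogen.

The product is `[H]/N=[CH:9]\[C:5](O)(C(=O)O)[C-:3]=[NH2+:2]`. Here C9 sits on C5, which now has four single bonds: to the hydroxyl oxygen, to the acid carbon, to C3 and to C9. C3 keeps only two neighbours, C5 and N2, and is drawn with a negative formal charge, while N2 is drawn positive and double-bonded to C3.

So the bookkeeping is this. C5-C9 forms. C3-C9 breaks. C5-C3 drops to a single bond. C3-N2 rises to a double bond. The imine group moves from one carbon to its neighbour, and the reacting atoms C3, C5 and C9 make a ring of three atoms at the transition state.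

Questions to carry along the path. How does C9 stand toward each of its two partners at the start of the stretch, and again at its end? Where on that stretch does the transition state lie? Does the path run through in one go or in parts? How high is the barrier?

Conventions, said once: the level is B3LYP-D3(BJ)/def2-SVP in the gas phase and the energies are given in electronic energy, unless something else is named; a barrier is counted from the minimum at the reactant end of the path. Also, the bond orders are of Wiberg's kind, in the IAO basis.

Start at the reactant end and look at C9 and its two distances to C3 and C5. The calculation gives that at 2% of the stretch of the path in which the bonds change the electronic energy at B3LYP-D3(BJ)/def2-SVP in the gas phase is 39.7 kcal/mol above the minimum at the reactant end of the path, with C5-C9 at 2.23 Å (bond order 0.07), C3-C9 at 1.51 Å (0.99).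

Next thing to look at is the top of the path, and the same two bonds there. According to the calculation, the transition state comes at 54% of the stretch of the path in which the bonds change, and at 54% of the stretch of the path in which the bonds change the electronic energy at B3LYP-D3(BJ)/def2-SVP in the gas phase is 62.7 kcal/mol above the minimum at the reactant end of the path, with C5-C9 at 1.83 Å (bond order 0.49), C3-C9 at 1.79 Å (0.54). On its position, judged by how far the bond changes have come, the transition state is central.

For my own tracking of the two carbon-carbon bonds, the midpoints of their changes: C5-C9 reaches half of its change at 52% of the stretch of the path in which the bonds change, and C3-C9 reaches half of its change at 54% of that stretch. As for the form of the path, the path runs in one stage.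

The height now. The calculation gives a barrier of 62.7 kcal/mol in electronic energy above the minimum at the reactant end of the path at B3LYP-D3(BJ)/def2-SVP in the gas phase. On the same geometries the second level gives a barrier of 60.7 kcal/mol in electronic energy above the minimum at the reactant end of the path at ωB97M-V/def2-TZVP//B3LYP-D3(BJ)/def2-SVP in the gas phase.

Finally the product end of the stretch, where the thing to check is what remains between C9 and C3 and how C9 stands to C5. There the calculation shows that at 99% of the stretch of the path in which the bonds change the electronic energy at B3LYP-D3(BJ)/def2-SVP in the gas phase is 45.5 kcal/mol above the minimum at the reactant end of the path, with C5-C9 at 1.59 Å (bond order 0.86), C3-C9 at 2.19 Å (0.07).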